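Let us begin with what sits on the board. Our first molecule is `CO[c:9]1o[cH:6][cH:8][cH:3]1`, a furan ring. C9 carries the methoxy group and stands next to the ring oxygen. C6 stands on the other side of that oxygen and carries a hydrogen, and C8 and C3 lie between them. Our second molecule is `Clc1cccc(C[CH:7]=[O:1])c1`. Its aldehyde is C7 and O1, and C7 bears a hydrogen and a methylene group that leads on to the chlorinated benzene ring.

Each end of the aldehyde can go to either end of the furan, and that gives us a fork. One branch is `CO[c:9]1o[cH:6][cH:8][cH:3]1.Clc1cccc(C[CH:7]=[O:1])c1>>CO[C@:9]12O[C@H:6]([CH:8]=[CH:3]1)[C@H:7](Cc1cccc(Cl)c1)[O:1]2`. Here C6-C7 forms and C9-O1 forms, and these are the meta paths. The other branch is `CO[c:9]1o[cH:6][cH:8][cH:3]1.Clc1cccc(C[CH:7]=[O:1])c1>>CO[C@:9]12O[C@H:6]([CH:8]=[CH:3]1)[O:1][C@H:7]2Cc1cccc(Cl)c1`. Here C9-C7 forms and C6-O1 forms, and these are the ortho paths. On every path C7-O1 drops to a single bond, C6-C8 and C3-C9 drop to single bonds, and C8-C3 rises to a double bond. On every path the reacting atoms form a ring of six atoms at the transition state. Inside each branch the bonds are the same, and the two paths go by the names endo and exo.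

What might we make of this from the drawings alone? The forecaster reasoned that the methoxy group would push electron density through the ring toward C6. The forecaster reasoned that C7 would be the electron-poor end of the aldehyde and that O1 would be its electron-rich end. The forecaster expected that C6 would attack C7 on the meta paths and that C9 would gain from bearing three oxygens. The forecaster argued that the ortho paths would lack this complement of charge and would ask C9 to bond to the electron-poor C7. The forecaster thought that the aldehyde would offer the endo arrangement little and that the exo orientation would be slightly favoured in each pair. The forecaster expected that the barriers would rise from exo meta through endo meta and exo ortho to endo ortho.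

Now the barriers. Here the level is ωB97M-V/def2-TZVP//B3LYP-D3(BJ)/def2-SVP in the gas phase, energies are told in electronic energy and a barrier is measured from the separated molecules, save where something else is named. The blind forecast that the barriers would rise in the order the exo meta path, the endo meta path, the exo ortho path and the endo ortho path holds as far as the calculation tells them apart: in rising order of the barrier in electronic energy above the separated molecules at ωB97M-V/def2-TZVP//B3LYP-D3(BJ)/def2-SVP in the gas phase: the endo meta path, 13.0 kcal/mol, and the exo meta path, 13.2 kcal/mol, about the same; the exo ortho path, 23.2 kcal/mol, and the endo ortho path, 23.5 kcal/mol, about the same.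

Let us set the two meta paths beside each other. The barrier in electronic energy above the separated molecules at ωB97M-V/def2-TZVP//B3LYP-D3(BJ)/def2-SVP in the gas phase of the endo meta path and that of the exo meta path lie 0.2 kcal/mol apart, which counts as about the same. The endo meta path and the exo meta path lie too close to name a winner. Across the fork we have two gaps to read. The barrier in electronic energy above the separated molecules at ωB97M-V/def2-TZVP//B3LYP-D3(BJ)/def2-SVP in the gas phase of the endo meta path lies 10.5 kcal/mol below that of the endo ortho path. The barrier in electronic energy above the separated molecules at ωB97M-V/def2-TZVP//B3LYP-D3(BJ)/def2-SVP in the gas phase of the exo ortho path lies 10.2 kcal/mol above that of the endo meta path.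

Now we look inside the transition states, and the charges are IAO charges and the bond orders are of Wiberg's kind, in the IAO basis, at B3LYP-D3(BJ)/def2-SVP. The transition state is central in all four paths. Take the meta pair. On average the two forming bonds stand at 48% of their change in bond order at the transition state of the endo meta path, and at the transition state of the endo meta path, C6-C7 is further along than C9-O1. On average the two forming bonds stand at 48% of their change in bond order at the transition state of the exo meta path, and at the transition state of the exo meta path, C6-C7 is further along than C9-O1. Over on the ortho side, on average the two forming bonds stand at 49% of their change in bond order at the transition state of the exo ortho path, and at the transition state of the exo ortho path, C6-O1 is less advanced than C9-C7. On average the two forming bonds stand at 50% of their change in bond order at the transition state of the endo ortho path.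

How evenly do the two new bonds grow on each path? In rising order of the synchronicity at the transition state: the endo meta path, 0.55, and the exo meta path, 0.56, about the same; the exo ortho path, 0.76; the endo ortho path, 0.84.

Next we write the charges on the board, starting with the two ring ends. On the endo meta path we find a charge of 0.49 e on C9 at the transition state of the endo meta path beside a charge of 0.02 e on C6. On the exo ortho path we find a charge of 0.33 e on C9 at the transition state of the exo ortho path beside a charge of 0.17 e on C6. And the oxygen that arrives from the aldehyde? In rising order of the charge on O1 at the transition state: the endo meta path, -0.58 e, and the exo meta path, -0.58 e, about the same; the exo ortho path, -0.50 e; the endo ortho path, -0.47 e.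

Does the charge on O1 go along with the barrier here?

Among the four paths, in every pair that differs in both, the lower barrier in electronic energy above the separated molecules at ωB97M-V/def2-TZVP//B3LYP-D3(BJ)/def2-SVP in the gas phase goes with the more negative charge on O1 at the transition state.

Now the reaction energies. In rising order of the reaction energy in electronic energy between the separate, relaxed molecules of the two sides at ωB97M-V/def2-TZVP//B3LYP-D3(BJ)/def2-SVP in the gas phase: the exo meta path, -7.6 kcal/mol; the endo meta path, -6.0 kcal/mol; the exo ortho path, -3.4 kcal/mol; the endo ortho path, -2.3 kcal/mol.

Does the reaction energy go along with the barrier here?

Among the four paths, in every pair that differs in both, the lower barrier in electronic energy above the separated molecules at ωB97M-V/def2-TZVP//B3LYP-D3(BJ)/def2-SVP in the gas phase goes with the lower reaction energy between the separate, relaxed molecules of the two sides.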